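`O=[C:8]1[CH2:6][C:7](C(F)F)=[C:9](Cl)[CH2:3][O:4]1`

I start with the ring as drawn. It has six atoms: O4, C8, C6, C7, C9 and C3. C8 is the carbonyl carbon, with its exocyclic oxygen, and it is bonded to the ring oxygen O4. Next to C8 sits C6, a methylene. C7 carries the difluoromethyl group. C9 carries the chlorine. C7 and C9 share the ring double bond. C3 is a second methylene, bonded to C9 on one side and to O4 on the other. So the two substituents stand on the alkene carbons, and each methylene flanks one of them.

I write the step down before I reason about it: `O=[C:8]1[CH2:6][C:7](C(F)F)=[C:9](Cl)[CH2:3][O:4]1>>O=[C:8]=[O:4].FC(F)[C:7](=[CH2:6])[C:9](Cl)=[CH2:3]`. As drawn, from left to right, this step is a retro-hetero-Diels-Alder loss of carbon dioxide from a 3,6-dihydro-2-pyranone to a diene. On the right stand two molecules. One is `O=[C:8]=[O:4]`, carbon dioxide, and it holds C8, O4 and the carbonyl oxygen. The other is `[CH2:3]=[C:9](Cl)[C:7](=[CH2:6])C(F)F`, and it holds C6, C7, C9 and C3 with both substituents.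

Now the bonds, label by label. C6-C8 breaks. C3-O4 breaks. C6-C7 rises to a double bond. C9-C3 rises to a double bond. O4-C8 rises to a double bond. C7-C9 drops to a single bond. That makes two bonds broken and four orders shifted, and I commit to that list.

Before any number, I let the forecaster speak. The forecaster pictured one concerted event, with no intermediate and no plateau on the way. It reasoned that a carbon-carbon bond and an ester carbon-oxygen bond would both have to stretch before the fragments paid anything back. That should make the step thermally demanding. The forecaster judged that the chlorine and the difluoromethyl group would do little to lower the barrier. It argued that the difluoromethyl group could not donate electrons to ease either cleavage. The forecaster reasoned that the ester bond C3-O4 was weaker than C6-C8. It expected C3-O4 to lengthen first, with C6-C8 following within the same stage. The transition state should sit roughly midway, with both bonds stretched but neither gone.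

Now I fix my terms. By bond order is meant the Wiberg bond order in the IAO basis. Unless something else is named, an energy here is an electronic energy at B3LYP-D3(BJ)/def2-SVP in the gas phase, and a barrier is counted from the minimum at the reactant end of the path.

I watch C6-C8 and C3-O4 along the path. At 2% of the stretch of the path in which the bonds change the electronic energy at B3LYP-D3(BJ)/def2-SVP in the gas phase is 15.3 kcal/mol above the minimum at the reactant end of the path, with C6-C8 at 1.53 Å (bond order 0.93), C3-O4 at 1.59 Å (0.87).

Where is the top of the climb? The transition state lies at 52% of the stretch of the path in which the bonds change. The blind forecast that the transition state would be central holds: judged by how far the bond changes have come, the transition state is central.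

How high is it? The climb comes out as a barrier in electronic energy above the minimum at the reactant end of the path at B3LYP-D3(BJ)/def2-SVP in the gas phase that comes to 46.0 kcal/mol. Beside it stands a barrier in electronic energy above the minimum at the reactant end of the path at ωB97M-V/def2-TZVP//B3LYP-D3(BJ)/def2-SVP in the gas phase that comes to 51.6 kcal/mol. On the height, the blind forecast of 38.0 kcal/mol for the barrier in electronic energy above the minimum at the reactant end of the path at B3LYP-D3(BJ)/def2-SVP in the gas phase was 8.0 kcal/mol too low.

How many stages does the path have? The blind forecast that the path would run in one stage holds: the path runs in one stage.

Do the two bonds change together or one after the other? The forecast that C3-O4 would change before C6-C8 along the path holds: along the path C6-C8 lags behind C3-O4. I want that in numbers. C3-O4 is half changed at 43% of the stretch of the path in which the bonds change, and C6-C8 is half changed at 58% of that stretch. At the transition state, C6-C8 is less advanced than C3-O4.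

Then I go over the top and look at the same two bonds again. At 98% of the stretch of the path in which the bonds change the electronic energy at B3LYP-D3(BJ)/def2-SVP in the gas phase is 22.1 kcal/mol above the minimum at the reactant end of the path, with C6-C8 at 2.34 Å (bond order 0.08), C3-O4 at 2.42 Å (0.03). At 98% of that stretch the path is not yet at its end: the energy there lies 22.5 kcal/mol above the minimum at the product end of the path. For the whole step the calculation gives a reaction energy in electronic energy between the minima at the two ends of the path at B3LYP-D3(BJ)/def2-SVP in the gas phase that comes to -0.4 kcal/mol.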